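Look at the two molecules before anything else. The first is `COc1ccc([CH:6]=[N+:9]=[N-:4])cc1`. Its carbon C6 carries one hydrogen and a benzene ring that has a methoxy group at the opposite position; C6 is joined to N9, which is drawn with a positive charge, and N9 is joined to the terminal N4, which is drawn with a negative charge. The second is `CS[CH:5]=[CH2:7]`. What sits on its double bond? C5 bears a methylthio group and one hydrogen, while C7 is a plain methylene end.

Now read the product, `COc1ccc([C@@H:6]2[N:9]=[N:4][CH2:7][C@H:5]2SC)cc1`. Which atoms have become neighbours? C6 is now attached to C5, and N4 to C7. In the words of bonds: C6-C5 forms and N4-C7 forms, two new bonds in the same step. C6-N9 drops to a single bond, and C5-C7 drops to a single bond as well. The formal charges drawn on the two nitrogen atoms are gone. The aryl group and the methylthio group end up on adjacent carbon atoms of the product. At the saddle point the reacting atoms C6, N9, N4, C7 and C5 form a ring of five atoms.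

You need a convention before any energy is named, and it is this: the level is B3LYP-D3(BJ)/def2-SVP in the gas phase and the energies are given in electronic energy, unless something else is named; a barrier is counted from the separated molecules. The saddle point and the minima on both sides were optimised at that level, and every other level is a single point on those geometries.

Here is what is open. How high is the barrier of this step? And what does each of the other levels do to that number?

Take the shifts one level after another. To begin, set against B3LYP-D3(BJ)/def2-SVP, B3LYP/6-31G(d)//B3LYP-D3(BJ)/def2-SVP raises the barrier, counted from the separated molecules, by 6.6 kcal/mol, both in electronic energy in the gas phase. Going on, set against B3LYP-D3(BJ)/def2-SVP, B3LYP/def2-SVP//B3LYP-D3(BJ)/def2-SVP raises the barrier, counted from the separated molecules, by 8.8 kcal/mol, both in electronic energy in the gas phase. For the remaining level, set against B3LYP-D3(BJ)/def2-SVP, PBE0-D3(BJ)/def2-TZVP//B3LYP-D3(BJ)/def2-SVP raises the barrier, counted from the separated molecules, by 1.4 kcal/mol, both in electronic energy in the gas phase.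

Now you can have the barriers themselves, in the same order of levels. The geometry's own level yields a barrier in electronic energy above the separated molecules at B3LYP-D3(BJ)/def2-SVP in the gas phase that comes to 14.1 kcal/mol. Next you meet a barrier in electronic energy above the separated molecules at B3LYP/6-31G(d)//B3LYP-D3(BJ)/def2-SVP in the gas phase that comes to 20.8 kcal/mol. Then there is a barrier in electronic energy above the separated molecules at B3LYP/def2-SVP//B3LYP-D3(BJ)/def2-SVP in the gas phase that comes to 22.9 kcal/mol. The list closes with a barrier in electronic energy above the separated molecules at PBE0-D3(BJ)/def2-TZVP//B3LYP-D3(BJ)/def2-SVP in the gas phase that comes to 15.5 kcal/mol.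

What about the energy of the whole step? The calculation gives a reaction energy in electronic energy between the separate, relaxed molecules of the two sides at B3LYP-D3(BJ)/def2-SVP in the gas phase that comes to -28.0 kcal/mol. The single points supply a reaction energy in electronic energy between the separate, relaxed molecules of the two sides at B3LYP/6-31G(d)//B3LYP-D3(BJ)/def2-SVP in the gas phase that comes to -24.1 kcal/mol. After it stands a reaction energy in electronic energy between the separate, relaxed molecules of the two sides at B3LYP/def2-SVP//B3LYP-D3(BJ)/def2-SVP in the gas phase that comes to -19.2 kcal/mol. Finally comes a reaction energy in electronic energy between the separate, relaxed molecules of the two sides at PBE0-D3(BJ)/def2-TZVP//B3LYP-D3(BJ)/def2-SVP in the gas phase that comes to -33.4 kcal/mol.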